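Start with what the drawing of `C[C:1](=O)[N:7](C)[C:6]([NH2:3])=O` shows. The central nitrogen N7 carries three groups: a methyl group, the acetyl carbon C1 and the urea-type carbonyl carbon C6. C1 bears a methyl group and its own carbonyl oxygen. C6 bears a carbonyl oxygen and the free amino nitrogen N3, which holds two hydrogens. So N7 sits between two carbonyl carbons, and N3 is two bonds away from it, on the far side of C6.

The products are `CN=C=O` and `CC(N)=O`. Reading the labels across the arrow in `C[C:1](=O)[N:7](C)[C:6](=O)[NH2:3]>>C[N:7]=[C:6]=O.C[C:1](=O)[NH2:3]`, the amino group changes its carbon. C1-N3 forms, and this puts the amino group on the acetyl carbon to give the amide. N7-C1 breaks, which frees the acetyl group from the central nitrogen. C6-N3 breaks, and N7-C6 rises to a double bond, which leaves the methyl isocyanate. No hydrogen moves in this step; N3 keeps both of its hydrogens. At the saddle point the reacting atoms C1, N7, C6 and N3 form a ring of four atoms.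

The saddle point and the minima on both sides of it were located at B3LYP-D3(BJ)/def2-SVP in the gas phase. Three other levels were then applied to those structures. For anyone who reads a barrier out of a paper, two things are open. How high is the climb through this four-atom ring? And how much does the number move when the level is changed?

A word on the bookkeeping comes in here: barriers are counted from the minimum at the reactant end of the path; unless something else is named they are given in electronic energy, in the gas phase, at B3LYP-D3(BJ)/def2-SVP.

Take the shifts one level at a time, beginning with the closest relative of the starting level. In electronic energy in the gas phase, the change from B3LYP-D3(BJ)/def2-SVP to B3LYP/def2-SVP//B3LYP-D3(BJ)/def2-SVP moves the barrier, counted from the minimum at the reactant end of the path, by 0.2 kcal/mol, which counts as about the same. Next comes the change of functional and basis set in one go. In electronic energy in the gas phase, the change from B3LYP-D3(BJ)/def2-SVP to M06-2X/def2-TZVP//B3LYP-D3(BJ)/def2-SVP moves the barrier, counted from the minimum at the reactant end of the path, by 0.5 kcal/mol, which counts as about the same. The third level stands in the same basis set as the second. In electronic energy in the gas phase, the change from B3LYP-D3(BJ)/def2-SVP to ωB97M-V/def2-TZVP//B3LYP-D3(BJ)/def2-SVP moves the barrier, counted from the minimum at the reactant end of the path, by 0.5 kcal/mol, which counts as about the same.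

Now the barriers themselves, in the same order of levels. The calculation gives this result: with the saddle point and the minima on both sides kept as optimised at B3LYP-D3(BJ)/def2-SVP, the barrier in electronic energy above the minimum at the reactant end of the path in the gas phase comes to 53.4 kcal/mol at B3LYP-D3(BJ)/def2-SVP, 53.2 kcal/mol at B3LYP/def2-SVP, 53.9 kcal/mol at M06-2X/def2-TZVP and 52.9 kcal/mol at ωB97M-V/def2-TZVP.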